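What has to happen for `C[CH-]/[NH+]=N/N` and `C=CN` to end as the single molecule `C=C(N)N(N)NCC`?

Set the drawn structures side by side, with the labels of `C[CH-:5]/[NH+:1]=[N:4]/N.C=[CH:2]N>>C=[C:2](N)[N:4](N)[NH:1][CH2:5]C`. In the reactants C5 is a carbon with a formal negative charge, bonded to a methyl group and to N1. N1 bears the formal positive charge and is drawn with a double bond to N4, and N4 holds an amino group. In the other reactant C2 is an alkene carbon that holds an amino group and the hydrogen H2.

Which bonds change? In the product N4 is bonded to C2, and the former H2 sits on C5. So N4-C2 forms, C5-H2 forms, and C2-H2 breaks. The alkene double bond next to C2 is drawn the same on both sides. The formal charges on C5 and N1 are gone in the product, where N4-N1 is drawn as a single bond.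

What shape does this give the saddle point? The reacting atoms C5, N1, N4, C2 and H2 form a ring of five atoms.

The energies are electronic energies at B3LYP-D3/TZVP in the gas phase, each side as the set optimised it, each molecule on its own: the energies and the saddle point come from the RGD1 data set, which assigned the saddle point to this reaction with a trained classifier and reports no path followed from it at a DFT level. Ours are the bond orders (Wiberg, IAO basis) and the IAO charges, at B3LYP-D3(BJ)/def2-SVP on the set's geometries.

How long are the three forming and breaking bonds in that ring? The optimised saddle point has 1.51 Å for C5-H2 and 1.97 Å for N4-C2 and 1.27 Å for C2-H2 at the transition state.

How is the hydrogen shared between its two carbons? The bond orders show a C2-H2 bond order of 0.58 and a C5-H2 bond order of 0.36. On the shares of change for this pair: C2-H2 has made 39% of its change in bond order, and C5-H2 has made 38% of its change in bond order. At the transition state, C2-H2 and C5-H2 are about equally far along.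

And the new bond between nitrogen and carbon? Here N4-C2 has made 46% of its change in bond order at the transition state.

What of the two bonds inside the three-atom unit of the first reactant? The calculation finds a C5-N1 bond order of 1.20 at the transition state and an N4-N1 bond order of 1.14.

Which side does the saddle point look like? Over the ring, the three forming and breaking bonds have made 41% of their change in bond order on average, and the transition state is central.

How high is the climb? The computed energies give a 39.8 kcal/mol barrier above the separate reactants.

How do the two sides compare? The step comes with a -27.9 kcal/mol reaction energy.

What does the way back cost? The product faces a reverse barrier above the product that comes to 67.8 kcal/mol.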